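`F[C:7]([CH:2]=[CH2:5])=[CH2:8].C[C:9](c1ncco1)=[S:4]`

Two bonds have to be made, C5-C9 and C8-S4, in `F[C:7]([CH:2]=[CH2:5])=[CH2:8].C[C:9](c1ncco1)=[S:4]>>C[C@@:9]1(c2ncco2)[CH2:5][CH:2]=[C:7](F)[CH2:8][S:4]1`. As drawn, from left to right, this step is a hetero-Diels-Alder reaction of a diene with a thiocarbonyl compound. The diene is `[CH2:5]=[CH:2][C:7](=[CH2:8])F`, a chain of four carbons running C5, C2, C7, C8, with C5-C2 and C7-C8 drawn as its two double bonds. C5 and C8 are its methylene ends, C2 carries one hydrogen and C7 carries the fluorine. The partner is the thioketone `C[C:9](=[S:4])c1ncco1`, with its double bond between C9 and S4. C9 bears a methyl group and an oxazole ring, attached through the ring carbon that lies between nitrogen and oxygen. C5 pairs with C9 and C8 pairs with S4. C5-C2, C7-C8 and C9-S4 each drop to a single bond, and C2-C7 rises to a double bond. The product is `C[C@@:9]1(c2ncco2)[CH2:5][CH:2]=[C:7](F)[CH2:8][S:4]1`, with a new six-membered ring that contains one sulfur. C9 is now a stereocentre bearing the methyl group, the oxazole ring, S4 and C5, and the fluorine sits on the new ring double bond at C7. Barriers from the separated molecules, in electronic energy, in the gas phase, on geometries optimised at B3LYP-D3(BJ)/def2-SVP. At B3LYP-D3(BJ)/def2-SVP this step's barrier is 7.0 kcal/mol, at ωB97M-V/def2-TZVP 12.9 kcal/mol: a move by +5.9 kcal/mol. Computed alike, 148 steps of its class show a median move of +6.1 kcal/mol; eight of ten of those steps lie between +3.9 kcal/mol and +7.2 kcal/mol: this step lies inside that span. For a next step of this class computed alike, add the class's median to its barrier at B3LYP-D3(BJ)/def2-SVP and allow 2.2 kcal/mol either way for the barrier at ωB97M-V/def2-TZVP: of the steps counted, eight of ten or more bear that out. With no median added, this step's two barriers, 7.0 kcal/mol and 12.9 kcal/mol, are 5.9 kcal/mol apart; the class's median added gives a sum of 13.1 kcal/mol, 0.2 kcal/mol away: within the allowance. The 148 steps counted do not include this step.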